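At the transition state of this step, how far does the benzylic carbon stand from the amine nitrogen and from the bromine?

The reaction as drawn is `c1(CN2CCC[N:4](C2c2ccncc2)Cc2ccccc2)ccccc1.c1cc(ccc1F)[CH2:6][Br:9]>>Fc1ccc([CH2:6][N@+:4]2(Cc3ccccc3)CCCN(Cc3ccccc3)[C@@H]2c2ccncc2)cc1.[Br-:9]`.

The drawing shows a halide displacement at carbon by a tertiary amine.

The substrate is a six-membered ring with two nitrogen atoms, N4 among them, separated by a single ring carbon. That carbon bears a pyridine ring, and each ring nitrogen bears a benzyl group. N4 has three carbon neighbours: a ring methylene, the ring carbon with the pyridine, and a benzyl methylene. In the fluorobenzyl bromide, C6 is a methylene group joined to Br9 and to the fluorinated benzene ring, with the fluorine para to C6. In the product, N4 has four carbon neighbours and a formal positive charge, and bromide stands as a separate anion. One bond forms, N4-C6, and one breaks, C6-Br9; the other ring nitrogen and the pyridine nitrogen keep their bonds as drawn.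

In what comes next, GFN2-xTB yielded both the charges and the Wiberg bond orders. How long are the two bonds at the saddle point, what are their bond orders, and which partner gives up charge?

The computation shows C6-Br9 at 1.96 Å at the path's start and an N4-C6 distance of 1.54 Å at the path's product end. Between these two pictures, the optimised structure shows N4-C6 of length 1.99 Å and C6-Br9 at 2.65 Å in the transition structure. The same structure carries N4-C6 with a bond order of 0.36 and C6-Br9 with a bond order of 0.42. As for the charge, the substrate has given up charge at the saddle point, and the fluorobenzyl bromide has taken up charge at the transition state.

How high is the step? For the energy, the scale is gas-phase free energy (Grimme's treatment of low modes, at 298 K and 1 atm), from the separated molecules, unless said otherwise. The energies and geometries come from OrbMol v2, a neural network potential. In the calculation, the climb comes out as a 39.3 kcal/mol barrier. A single initial conformer stands behind the barrier. The potential approximates ωB97M-V/def2-TZVPD.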